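`C1COC([C:5]#[N+:3][S-:8])O1.CC(C)(C)[C:2]#[CH:7]>>CC(C)(C)[c:2]1[c:5](C2OCCO2)[n:3][s:8][cH:7]1`

`C[C:5]#[N+:3][S-:8].CC(C)(C)[C:2]#[CH:7]>>CC(C)(C)[c:2]1[c:5](C)[n:3][s:8][cH:7]1`

One class holds both reactions shown: taken from left to right as drawn, either one is a 1,3-dipolar cycloaddition of a nitrile sulfide to an alkyne.

One change separates the two structures: the group on C5, a 1,3-dioxolan-2-yl ring in the 1,3-dioxolan-2-yl member and a methyl group in the methyl member. The left-hand side of each reaction holds two molecules. One is the nitrile sulfide, with C5 triple-bonded to N3, S8 bonded to N3, a formal plus charge on N3 and a formal minus charge on S8. The other is a terminal alkyne, with C2 triple-bonded to C7, a tert-butyl group on C2 and a hydrogen on C7. The right-hand side of each reaction is one molecule, a five-membered ring of three carbons, one nitrogen and one sulfur. In both members, C5-C2 forms and S8-C7 forms, and these two new bonds close the ring. What is gone: the triple character of C5-N3 and C2-C7, each a double bond in a Kekulé drawing of the ring, and the formal charges on N3 and S8. The changed group stands directly on C5, an atom whose bonds change, on both sides of the reaction. On the left-hand side, C5 holds it opposite N3. On the right-hand side, C5 is a ring atom between C2 and N3, and the group is its substituent.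

The four numbers rest on the structures optimised in the gas phase; only the medium changes; the reaction energies stay electronic and at B3LYP-D3(BJ)/def2-SVP; one definition serves both members: right-hand side less left-hand side, taken between the separate, relaxed molecules of the two sides; which member has the lower, that is the more negative, reaction energy is said only for differences above 1.0 kcal/mol.

The 1,3-dioxolan-2-yl member's reaction energy in the gas phase amounts to -82.1 kcal/mol, the methyl member's to -76.7 kcal/mol: the 1,3-dioxolan-2-yl member is lower in reaction energy by 5.4 kcal/mol.

The reaction energies in a conductor-like polarizable continuum model of acetonitrile are -78.4 kcal/mol (the 1,3-dioxolan-2-yl member) and -71.3 kcal/mol (the methyl member), so that the 1,3-dioxolan-2-yl member lies 7.1 kcal/mol lower.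

On paper, the methyl member's reaction forwards and the 1,3-dioxolan-2-yl member's backwards add up to an exchange, whose energy is the methyl member's reaction energy less the 1,3-dioxolan-2-yl member's.

The step from the gas phase to the conductor-like model of acetonitrile changes the reaction energy of the 1,3-dioxolan-2-yl member by +3.7 kcal/mol and that of the methyl member by +5.4 kcal/mol; the difference between the two changes by 1.7 kcal/mol, from +5.4 kcal/mol to +7.1 kcal/mol.

For this class the count runs over 363 pairs, which draw on 281 reactions: a reaction energy shifts by 3.5 kcal/mol in the median, a difference by 0.4 kcal/mol (sizes only); eight in ten differences change by 1.0 kcal/mol at most; of 186 pairs with a lower member in the gas phase, that member is still the lower in the conductor-like model of acetonitrile in 168, the other one in 6, and the call is too close in 12; this pair is part of that count.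

On a further pair from this class, take the difference in the conductor-like model of acetonitrile to be its value in the gas phase: within 1.0 kcal/mol of that value eight times out of ten; the ranking is kept in 168 of 186 ranked pairs; for a single reaction energy the median shift is 3.5 kcal/mol, two times the difference's 0.4 kcal/mol or more; whether the continuum model is right in itself, these counts do not say.

For this pair the rule is off by 1.7 kcal/mol, a miss outside the 1.0 kcal/mol that covers eight pairs in ten; the ranking is the same both times: the 1,3-dioxolan-2-yl member lies lower in the gas phase and in the conductor-like model of acetonitrile.

How often such an estimate holds was counted on some computed cases of the class; for further cases it may hold less often.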